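I start with the drawing and read the groups around the reacting atoms. The trifluoromethyl member is drawn as `FC(F)(F)[C:7](=[S:1])[O:9][c:3]1ccccc1>>FC(F)(F)[C:7]([S:1][c:3]1ccccc1)=[O:9]`. C7 holds three things: S1 by a double bond, O9 by a single bond, and the trifluoromethyl group. O9 links C7 to C3, and C3 is a carbon of a phenyl ring. That ring and the group on C7 are the neighbours of the reacting atoms.

Now I commit to the bond changes. C3-S1 forms. C3-O9 breaks. The phenyl ring on C3 moves from oxygen to sulfur. In the drawn product, C7-S1 drops to a single bond and O9-C7 rises to a double bond. All five members share this change.

What differs? Only the group on C7. I sort the members by what touches C7. In the trifluoromethyl member, C7 is bonded to a saturated carbon bearing three fluorine atoms. In the other four, a ring carbon is bonded to C7. The plainest of these is the phenyl member, `[S:1]=[C:7]([O:9][c:3]1ccccc1)c1ccccc1`, with hydrogen on every free ring position. Three more carry one added group: the 4-nitrophenyl member `O=[N+]([O-])c1ccc([C:7](=[S:1])[O:9][c:3]2ccccc2)cc1`, the 4-acetylphenyl member `CC(=O)c1ccc([C:7](=[S:1])[O:9][c:3]2ccccc2)cc1` and the 4-(trifluoromethyl)phenyl member `FC(F)(F)c1ccc([C:7](=[S:1])[O:9][c:3]2ccccc2)cc1`. In those three, the added group stands on the ring carbon opposite the one bonded to C7. I notice that the trifluoromethyl group appears twice in the series, once directly on C7 and once at that distant ring carbon.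

I have three questions now. How high is each climb? What other quantity moves from member to member? What does the transition state look like in each?

I need energies for the climb. Energies are given in electronic energy at ωB97M-V/def2-TZVP//B3LYP-D3(BJ)/def2-SVP in the gas phase and a barrier is counted from the minimum at the reactant end of the path, unless something else is named. For the five members, in rising order of the barrier in electronic energy above the minimum at the reactant end of the path at ωB97M-V/def2-TZVP//B3LYP-D3(BJ)/def2-SVP in the gas phase: the phenyl member, 43.2 kcal/mol, and the 4-acetylphenyl member, 43.7 kcal/mol, and the 4-(trifluoromethyl)phenyl member, 43.8 kcal/mol, and the 4-nitrophenyl member, 44.1 kcal/mol, about the same; the trifluoromethyl member, 46.3 kcal/mol. Across the series I note a range of 3.1 kcal/mol between the lowest and the highest value of the barrier in electronic energy above the minimum at the reactant end of the path at ωB97M-V/def2-TZVP//B3LYP-D3(BJ)/def2-SVP in the gas phase in the series.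

One quantity at a time. I take the reaction energy next. Going through the members once more, in rising order of the reaction energy in electronic energy between the minima at the two ends of the path at ωB97M-V/def2-TZVP//B3LYP-D3(BJ)/def2-SVP in the gas phase: the trifluoromethyl member, -11.4 kcal/mol, and the phenyl member, -11.1 kcal/mol, and the 4-(trifluoromethyl)phenyl member, -10.9 kcal/mol, and the 4-acetylphenyl member, -10.8 kcal/mol, and the 4-nitrophenyl member, -10.8 kcal/mol, about the same.

Now I turn to the transition state itself, and I fix my terms: bond orders are Wiberg bond orders in the IAO basis and charges are IAO charges, at B3LYP-D3(BJ)/def2-SVP. Where on the path does it stand? The transition state is central in all five members. How far have the two reacting bonds come? I begin with the phenyl member: the two forming and breaking bonds have made 54% of their change in bond order on average at the transition state of the phenyl member. I ask again for the trifluoromethyl member: the two forming and breaking bonds have made 54% of their change in bond order on average at the transition state of the trifluoromethyl member.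

Which of the two bonds has come further? I take the ring-bearing members one by one. C3-O9 and C3-S1 are about equally far along at the transition state of the phenyl member, and C3-O9 and C3-S1 are about equally far along at the transition state of the 4-acetylphenyl member. I check one more: C3-O9 and C3-S1 are about equally far along at the transition state of the 4-(trifluoromethyl)phenyl member.

How evenly do the two bonds change across the series? I read a synchronicity of 0.91 at the transition state of the trifluoromethyl member, a synchronicity of 0.98 at the transition state of the phenyl member and a synchronicity of 0.95 at the transition state of the 4-nitrophenyl member. Beside those I put a synchronicity of 0.97 at the transition state of the 4-acetylphenyl member and a synchronicity of 0.96 at the transition state of the 4-(trifluoromethyl)phenyl member.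

Last come the charges. S1 is the atom that takes up C3. Member by member, in rising order of the charge on S1 at the transition state: the 4-(trifluoromethyl)phenyl member, -0.04 e, and the 4-acetylphenyl member, -0.04 e, and the 4-nitrophenyl member, -0.04 e, and the phenyl member, -0.04 e, about the same; the trifluoromethyl member, 0.00 e. O9 is the atom that gives up C3. Here I read O9 with a charge of -0.34 e at the transition state of the trifluoromethyl member, O9 with a charge of -0.37 e at the transition state of the phenyl member and O9 with a charge of -0.37 e at the transition state of the 4-nitrophenyl member. I close the list with O9 with a charge of -0.36 e at the transition state of the 4-acetylphenyl member and O9 with a charge of -0.37 e at the transition state of the 4-(trifluoromethyl)phenyl member.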